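What does the forecaster think on seeing `Fc1cccc([NH2+:8][BH3-:7])c1.C[C:2](C(F)(F)F)=[O:9]>>Fc1cccc([NH:8][BH2:7])c1.C[C@H:2](C(F)(F)F)[OH:9]`?

The step drawn here, read from left to right, is a transfer of two hydrogens from an amine borane to a carbonyl group.

Partner A is `[BH3-:7][NH2+:8]c1cccc(F)c1`, which bears H8, H7, B7 and N8, and partner B is `C[C:2](=[O:9])C(F)(F)F`, which bears C2 and O9.

I read the drawing with the forecaster's eyes. N8 carries H8 and B7. B7 carries H7. A fluorine stands meta to N8 on the ring. C2 carries O9, a methyl group and the trifluoromethyl group. Two bonds must form: H8-O9 and H7-C2. Two must break: H8-N8 and B7-H7. C2-O9 drops to a single bond.

The forecaster reasoned that the hydride transfer would be the demanding part. It argued that the boron-hydrogen bond should be the weaker and more polarizable donor. The trifluoromethyl group should make C2 strongly electrophilic. The forecaster reasoned that this should make hydride addition easy. It thought that the meta-fluorophenyl group should make H8 more acidic. It also expected that group to make H7 a somewhat poorer hydride. The forecaster concluded that the barrier should come out below that of a carbonyl group without such activation.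

The forecaster then turned to the geometry. It pictured H7 between B7 and C2 at the saddle point. It expected H8 to stay essentially on N8, with that bond stretched only slightly. The forecaster assumed a clearly exergonic step. It judged that the advanced hydride transfer and the barely begun proton transfer would balance. The forecaster concluded that the transition state would be central.

Now I leave the forecast and go to the calculation. I commit to one thing at a time.

The saddle point comes with a single imaginary frequency of 513i cm-1. The path has a single stage.

I take the carbon end of H7. The optimised structure has an H7-C2 distance of 1.43 Å at the transition state. The forecast of 1.45 Å for H7-C2 is 0.02 Å longer than the calculated value and counts as a hit. The path ends with an H7-C2 distance of 1.11 Å at the product end of the path.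

H8 is my next stop. The path starts from an H8-N8 distance of 1.03 Å at the reactant end of the path and reaches an H8-N8 distance of 1.11 Å at the transition state. The forecast of 1.12 Å for H8-N8 is 0.01 Å longer than the calculated value and counts as a hit.

Two distances remain. On the boron side I write down a B7-H7 distance of 1.22 Å at the reactant end of the path, then a B7-H7 distance of 1.35 Å at the transition state. On the oxygen side I write down an H8-O9 distance of 1.45 Å, then an H8-O9 distance of 0.97 Å at the product end of the path.

Geometry is settled, so I move to the height of the step.

Unless something else is named, an energy here is a free energy (low modes after Grimme, 1 atm) at ωB97M-V/def2-TZVP on geometries from B3LYP-D3(BJ)/def2-SVP in the gas phase, and a barrier is counted from the complex of the two partners.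

I begin with the cost of shaping the partners. The electronic distortion energy of partner B at B3LYP-D3(BJ)/def2-SVP in the gas phase, 13.7 kcal/mol, is smaller than that of partner A, 14.8 kcal/mol. Against that cost stands an electronic interaction energy of -36.0 kcal/mol between the two distorted partners at the transition state at B3LYP-D3(BJ)/def2-SVP in the gas phase. I can now write down the height itself, a barrier in free energy (low modes after Grimme, 1 atm) above the complex of the two partners at ωB97M-V/def2-TZVP//B3LYP-D3(BJ)/def2-SVP in the gas phase that comes to 10.9 kcal/mol. The blind forecast of 22.0 kcal/mol for the barrier in free energy (low modes after Grimme, 1 atm) above the complex of the two partners at ωB97M-V/def2-TZVP//B3LYP-D3(BJ)/def2-SVP in the gas phase lies 11.1 kcal/mol over the calculated value. The step closes with a reaction energy in free energy (low modes after Grimme, 1 atm) between the minima at the two ends of the path at ωB97M-V/def2-TZVP//B3LYP-D3(BJ)/def2-SVP in the gas phase that comes to -25.4 kcal/mol.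

Electrons are next on my list. The bond orders are of Wiberg's kind, in the IAO basis and the charges are IAO charges, at B3LYP-D3(BJ)/def2-SVP.

I check the frontier orbitals. The gap from the HOMO of partner A to the LUMO of partner B at B3LYP-D3(BJ)/def2-SVP, 5.6 eV, is smaller than the gap from the HOMO of partner B to the LUMO of partner A at B3LYP-D3(BJ)/def2-SVP, 6.8 eV. Now I follow the charge between the partners. Partner A has given up 0.28 e of charge at the transition state, and partner B has taken up 0.28 e of charge at the transition state. At O9 I see -0.39 e on O9 at the reactant end of the path, then -0.53 e on O9 at the transition state. At B7 I see -0.34 e on B7 at the reactant end of the path, then -0.17 e on B7 at the transition state.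

Now I ask how far each bond has come. For the hydrogen on boron, H7-C2 has covered 40% of the way to its product bond order, and B7-H7 has covered 44% of the way to its product bond order. For the hydrogen on nitrogen, H8-N8 has covered 22% of the way to its product bond order, and H8-O9 has covered 23% of the way to its product bond order. Along the path H8-O9 and H8-N8 change together. H7-C2 is further along than H8-N8 at the transition state. The four forming and breaking bonds have made 32% of their change in bond order on average at the transition state.

That leaves the position of the transition state.

The blind forecast that the transition state would be central does not hold: the transition state is early.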